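Question: how high is the barrier for the loss of the alkene from `C[C:7](C)([CH3:1])[O:6][N:4]=[C:3]=N`, and how does that number depend on the level at which the energy is taken?

Four bonds are made or broken. N4-H1 forms and O6-C3 forms, while C1-H1 breaks and C7-O6 breaks. With labels the step is `C[C:7](C)([O:6][N:4]=[C:3]=N)[CH3:1]>>C[C:7](C)=[CH2:1].[H]/N=[C:3]1\[NH:4][O:6]1`. In the reactant, C7 is the central carbon of the tert-butyl group. It carries O6, two unlabelled methyl groups and the methyl carbon C1, which holds H1. O6 is bonded to N4, and N4 is doubly bonded to C3, which carries a further nitrogen at the end of the chain. H1 goes from C1 to N4. O6 leaves C7 and binds C3, so a ring of three atoms, C3, N4 and O6, closes in the product `[H]/N=[C:3]1\[NH:4][O:6]1`. The carbon fragment that remains is `[CH2:1]=[C:7](C)C`, in which C7-C1 rises to a double bond. N4-C3 drops to a single bond. At the saddle point the reacting atoms form a ring of six atoms.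

The saddle point and the minima on both sides were optimised at B3LYP-D3(BJ)/def2-SVP; every other level is a single point on those geometries. What is open now? How high is the climb at the geometry's own level? What do the other three levels give for it, and for the reaction energy? By how much does each of them move the barrier?

On conventions, what follows is electronic energy at B3LYP-D3(BJ)/def2-SVP in the gas phase wherever nothing else is named, with each barrier counted from the minimum at the reactant end of the path. For the climb the calculation gives a 53.6 kcal/mol barrier in electronic energy above the minimum at the reactant end of the path at B3LYP-D3(BJ)/def2-SVP in the gas phase. The same functional taken in its plain form yields a 55.4 kcal/mol barrier in electronic energy above the minimum at the reactant end of the path at B3LYP/def2-SVP//B3LYP-D3(BJ)/def2-SVP in the gas phase. The second functional yields a 57.7 kcal/mol barrier in electronic energy above the minimum at the reactant end of the path at M06-2X/def2-TZVP//B3LYP-D3(BJ)/def2-SVP in the gas phase. The third yields a 55.4 kcal/mol barrier in electronic energy above the minimum at the reactant end of the path at ωB97M-V/def2-TZVP//B3LYP-D3(BJ)/def2-SVP in the gas phase.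

Now the reaction energies, in the same order of levels. The calculation gives a reaction energy of 28.5 kcal/mol in electronic energy between the minima at the two ends of the path at B3LYP-D3(BJ)/def2-SVP in the gas phase. Next comes a reaction energy of 28.8 kcal/mol in electronic energy between the minima at the two ends of the path at B3LYP/def2-SVP//B3LYP-D3(BJ)/def2-SVP in the gas phase. Then comes a reaction energy of 26.0 kcal/mol in electronic energy between the minima at the two ends of the path at M06-2X/def2-TZVP//B3LYP-D3(BJ)/def2-SVP in the gas phase. The remaining level yields a reaction energy of 24.8 kcal/mol in electronic energy between the minima at the two ends of the path at ωB97M-V/def2-TZVP//B3LYP-D3(BJ)/def2-SVP in the gas phase.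

There remain the shifts of the barrier against the geometry's own level. According to the calculation, going from B3LYP-D3(BJ)/def2-SVP to B3LYP/def2-SVP//B3LYP-D3(BJ)/def2-SVP, in electronic energy in the gas phase, raises the barrier, counted from the minimum at the reactant end of the path, by 1.8 kcal/mol. For the second functional, going from B3LYP-D3(BJ)/def2-SVP to M06-2X/def2-TZVP//B3LYP-D3(BJ)/def2-SVP, in electronic energy in the gas phase, raises the barrier, counted from the minimum at the reactant end of the path, by 4.1 kcal/mol. For the third, going from B3LYP-D3(BJ)/def2-SVP to ωB97M-V/def2-TZVP//B3LYP-D3(BJ)/def2-SVP, in electronic energy in the gas phase, raises the barrier, counted from the minimum at the reactant end of the path, by 1.8 kcal/mol.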